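Student: Where on the path does the hydrogen of the amino group change hands in this oxazolone, and how high is the climb?

Start with the drawing, `O=[c:4]1oc[c:7]([NH2:2])[nH:6]1`. It is a ring of five atoms. C7 carries the exocyclic amino nitrogen N2, and the same C7 is bonded to the ring nitrogen N6, which already holds one hydrogen. On its other side N6 is bonded to C4, the carbonyl carbon, and C4 is also bonded to the ring oxygen. In the product, `[O-][C+:4]1OC=[C:7]([NH-:2])[NH2+:6]1`, H2 has moved across. The bond N2-H2 breaks and the bond N6-H2 forms. N2 is then drawn with a negative charge, N6 with a positive one, and the carbonyl group is drawn as an oxygen with a negative charge on a positively charged C4. The reacting atoms N2, C7, N6 and H2 make a ring of four atoms at the transition state.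

What would one expect from the structures alone? The forecaster reasoned that a hydrogen crossing such a ring of four would be poorly bonded to either nitrogen on the way, and that this should be costly. It reasoned that the product separates charge with nothing around it to help, so the step should run strongly uphill. From that the forecaster inferred that the transition state would look like the product and come late. The forecaster thought that N6 would accept the hydrogen reluctantly, so that N2-H2 should change before N6-H2. It pictured a single hydrogen transfer with no intermediate, which would mean one stage. Cost of the ring and cost of the charges were combined into the expected barrier.

Now walk the path. Two conventions are needed: unless something else is named, an energy here is an electronic energy at B3LYP-D3(BJ)/def2-SVP in the gas phase, and a barrier is counted from the minimum at the reactant end of the path, and the bond orders are of Wiberg's kind, in the IAO basis.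

Look at H2 while it still sits close to N2, and ask how near N6 it stands there. The calculation gives this picture of the molecule: 23% into the stretch of the path in which the bonds change, the electronic energy at B3LYP-D3(BJ)/def2-SVP in the gas phase stands at 51.8 kcal/mol above the minimum at the reactant end of the path; N6-H2 is 1.60 Å long (bond order 0.12), N2-H2 is 1.15 Å long (0.74).

Next, look at the top of the profile, and again at the two distances from H2 to its nitrogens. There, 59% into that stretch the energy stands at 79.7 kcal/mol; N6-H2 is 1.23 Å long (bond order 0.52), N2-H2 is 1.53 Å long (0.30).

That top is the transition state, and for the whole climb the calculation gives a barrier of 79.7 kcal/mol in electronic energy above the minimum at the reactant end of the path at B3LYP-D3(BJ)/def2-SVP in the gas phase. With the second functional on the same geometry it gives a barrier of 80.0 kcal/mol in electronic energy above the minimum at the reactant end of the path at ωB97M-V/def2-TZVP//B3LYP-D3(BJ)/def2-SVP in the gas phase.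

Now the expectations can be checked one by one. On the height: the blind forecast of 45.0 kcal/mol for the barrier in electronic energy above the minimum at the reactant end of the path at B3LYP-D3(BJ)/def2-SVP in the gas phase came out 34.7 kcal/mol too low. On the place of the transition state: the blind forecast that the transition state would be late holds: judged by how far the bond changes have come, the transition state is late. On the course of the path: the forecast that the path would run in one stage holds: the path runs in one stage. On the sequence of the two bonds to H2: the forecast that N2-H2 would change before N6-H2 along the path stays open: the calculation does not settle it.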